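In `C[C:4]#[N+:10][CH-:7]/[C:2](C)=[C:3](/C(F)(F)F)[CH3:1]>>C/[CH:4]=[N:10]/[CH:7]=[C:2](/C)[C:3](C(F)(F)F)=[CH2:1]` one bond has to be made, H1-C4, and one has to be broken, H1-C1. The step drawn here, read from left to right, is a [1,6] shift of hydrogen from a methyl group, cis to the dipole on the far carbon of the vinyl group, to the nitrile carbon of a C-vinyl nitrile ylide, giving a 2-azatriene. The reactant carries two formal charges as drawn, a positive one on N10 and a negative one on C7. N10 is triple-bonded to C4, and C4 also bears a methyl group. C7 bears one hydrogen and has single bonds to N10 and C2. C2 bears a methyl group and is double-bonded to C3. C3 bears the trifluoromethyl group and the methyl carbon C1, and H1 is one of the three hydrogens on C1. Six atoms make up the chain from C1 to C4, with C3, C2, C7 and N10 between the two ends. In the product C4 bears the former H1 and its methyl group and is double-bonded to N10. C1-C3 rises to a double bond and leaves C1 as a methylene end. C2-C7 rises to a double bond, and C3-C2 drops to a single bond. The formal charges on N10 and C7 are gone. Geometries from B3LYP-D3(BJ)/def2-SVP; on them electronic energies in the gas phase, barriers from the reactant at its lowest located minimum. Between B3LYP-D3(BJ)/def2-SVP and ωB97M-V/def2-TZVP this step's barrier moves by +2.3 kcal/mol: from 11.6 kcal/mol to 13.9 kcal/mol. Eight of ten of the 166 steps of its class computed alike show a move between +2.0 kcal/mol and +3.6 kcal/mol, with a median of +2.8 kcal/mol: this step lies inside that span. For a next step of this class computed alike, add the class's median to its barrier at B3LYP-D3(BJ)/def2-SVP and allow 0.8 kcal/mol either way for the barrier at ωB97M-V/def2-TZVP: for eight of ten or more of the counted steps the allowance was enough. Left as it stands, this step's 11.6 kcal/mol at B3LYP-D3(BJ)/def2-SVP lies 2.3 kcal/mol from its barrier at ωB97M-V/def2-TZVP; the sum with the median, 14.4 kcal/mol, is 0.5 kcal/mol off, within the allowance. None of the 166 steps counted is this step.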